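Both reactants are allyl ethers, `[CH2:2]=[CH:3][C@@H:6]([O:8][C:7](=[CH2:1])C)C(N)=O` and `[CH2:2]=[CH:3][C@H:6]([O:8][C:7](=[CH2:1])C)C(F)F`. In each, O8 joins C7, which carries a methyl group and the methylene end C1, to C6, which carries the vinyl unit of C3 and C2. C6 also holds the one group that differs: a carbamoyl group in one member, a difluoromethyl group in the other. That group sits directly on an atom that loses a bond. The labelled step of the carbamoyl member is `C[C:7]([O:8][C@@H:6](C(N)=O)[CH:3]=[CH2:2])=[CH2:1]>>C[C:7](=[O:8])[CH2:1][CH2:2]/[CH:3]=[CH:6]\C(N)=O`. In the rearrangement C1-C2 forms and O8-C6 breaks. C7-O8 and C6-C3 each rise to a double bond, while C1-C7 and C3-C2 each drop to a single bond. The reacting atoms form a ring of six atoms, a chair in both members.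

The forecaster reasoned that C6 would take on partial positive character as O8-C6 lengthens. It reasoned that C6-C3 would by then be acquiring double-bond character. A carbonyl pi system on C6 should conjugate with that developing double bond and, the forecaster mistakenly supposed, spread the partial charge, though a carbamoyl group is a pi acceptor that tends to destabilize an adjacent positive charge. The difluoromethyl group would offer no such conjugation and should pull density from C6 by induction. That pull was expected to destabilize the positive character at C6. The forecaster concluded that the carbamoyl member would have the lower barrier, and it guessed a value for the gap.

What follows is electronic energy at ωB97M-V/def2-TZVP on geometries from B3LYP-D3(BJ)/def2-SVP in the gas phase wherever nothing else is named, with each barrier counted from the reactant at its lowest located minimum. The blind forecast that the carbamoyl member would have the lower barrier holds: the barrier in electronic energy above the reactant at its lowest located minimum at ωB97M-V/def2-TZVP//B3LYP-D3(BJ)/def2-SVP in the gas phase for the carbamoyl member, 32.6 kcal/mol, is lower than that for the difluoromethyl member, 33.7 kcal/mol. On the size of the gap, the blind forecast of 2.0 kcal/mol for the gap by which the carbamoyl member would lie below the other, both barriers taken in electronic energy above the reactant at its lowest located minimum at ωB97M-V/def2-TZVP//B3LYP-D3(BJ)/def2-SVP in the gas phase, came out 0.9 kcal/mol too large, which counts as a hit. In the calculation, the barrier in electronic energy above the reactant at its lowest located minimum at ωB97M-V/def2-TZVP//B3LYP-D3(BJ)/def2-SVP in the gas phase of the difluoromethyl member lies 1.1 kcal/mol above that of the carbamoyl member.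

The bond orders are of Wiberg's kind, in the IAO basis and the charges are IAO charges, at B3LYP-D3(BJ)/def2-SVP. The varied group stands on C6. The bond to ask about next is O8-C6. The optimised structures have O8-C6 measuring 1.92 Å at the transition state of the carbamoyl member and O8-C6 measuring 1.89 Å at the transition state of the difluoromethyl member. The new bond is C1-C2, at the other end of the ring. C1-C2 at the transition state of the carbamoyl member, 2.47 Å, is longer than that bond at the transition state of the difluoromethyl member, 2.33 Å. Within each member the two bonds can be set against each other. At the transition state of the carbamoyl member, C1-C2 is less advanced than O8-C6, and at the transition state of the difluoromethyl member, C1-C2 is less advanced than O8-C6. On the position along the path, the transition state of the carbamoyl member is early, and the transition state of the difluoromethyl member is central. Charges on four reacting atoms are the next point: the two members are about the same in the charge on C1, the charge on O8, the charge on C6 and the charge on C2, all at the transition state. Where the step ends, the reaction energy in electronic energy between the separate, relaxed molecules of the two sides at ωB97M-V/def2-TZVP//B3LYP-D3(BJ)/def2-SVP in the gas phase for the difluoromethyl member, -20.7 kcal/mol, is higher than that for the carbamoyl member, -22.3 kcal/mol. The barriers from the geometry's own level complete the energies: the barrier in electronic energy above the reactant at its lowest located minimum at B3LYP-D3(BJ)/def2-SVP in the gas phase for the carbamoyl member, 25.4 kcal/mol, is lower than that for the difluoromethyl member, 26.7 kcal/mol.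

Does the C1-C2 distance at the transition state go along with the barrier here? In this pair the lower barrier in electronic energy above the reactant at its lowest located minimum at ωB97M-V/def2-TZVP//B3LYP-D3(BJ)/def2-SVP in the gas phase goes with the longer C1-C2 distance at the transition state.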